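Let us stand at the reactant end of the path, with every bond still as it is drawn. You have `CN[N:7]([NH:1]C)[CH2:5][CH:8]=O` in front of you. Look at N7. It carries three things: a methylamino group, a second methylamino group whose nitrogen is N1, and the methylene carbon C5. C5 in turn holds the aldehyde carbon C8. So N1, N7, C5 and C8 make a chain of four atoms, with N1 at one end and C8 at the other.

Now look at the products, `C[NH:1][CH:8]=O` and `CN[N:7]=[CH2:5]`. What has to happen? N1-C8 forms. C5-C8 breaks. N7-N1 breaks. C5-N7 rises to a double bond. Once the two ends of the chain are joined, the reacting atoms form a ring of four atoms, and that is the shape of the transition state. The whole change reads `CN[N:7]([NH:1]C)[CH2:5][CH:8]=O>>C[NH:1][CH:8]=O.CN[N:7]=[CH2:5]`.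

That leaves you with questions which the drawing cannot answer. Where on the path does the transition state lie? How high is it? And do the three bonds change at one time, or one after the other?

Two conventions, then we walk. For everything about bonding, bond orders are Wiberg bond orders in the IAO basis and charges are IAO charges. For the energies, the level is B3LYP-D3(BJ)/def2-SVP in the gas phase and the energies are given in electronic energy, unless something else is named; a barrier is counted from the minimum at the reactant end of the path.

Take a stop on the way up and keep your eye on the distance between N1 and C8, and on the two bonds that are to go. The calculation gives the following: 25% into the stretch of the path in which the bonds change, the electronic energy at B3LYP-D3(BJ)/def2-SVP in the gas phase stands at 23.2 kcal/mol above the minimum at the reactant end of the path; N1-C8 is 1.86 Å long (bond order 0.42), C5-C8 is 1.55 Å long (0.92), N7-N1 is 1.70 Å long (0.78).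

Where is the top? According to the calculation, the transition state lies at 41% of the stretch of the path in which the bonds change. How high is it? The path's own summit amounts to a 29.9 kcal/mol barrier in electronic energy above the minimum at the reactant end of the path at B3LYP-D3(BJ)/def2-SVP in the gas phase. On the same geometries, the second method gives a 36.9 kcal/mol barrier in electronic energy above the minimum at the reactant end of the path at ωB97M-V/def2-TZVP//B3LYP-D3(BJ)/def2-SVP in the gas phase.

Which of the three bonds has come how far at that summit? You can compare them in pairs. For the new bond and the nitrogen-nitrogen bond, N1-C8 and N7-N1 are about equally far along at the transition state. For the carbon-carbon bond, at the transition state, C5-C8 is less advanced than N7-N1.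

Now go past the summit and make a second stop on the product side. Ask yourself what is left of the link between the two nitrogens, and what still holds the aldehyde carbon to the methylene carbon. In the calculation, 75% into the stretch of the path in which the bonds change, the electronic energy at B3LYP-D3(BJ)/def2-SVP in the gas phase stands at 8.9 kcal/mol above the minimum at the reactant end of the path; N1-C8 is 1.47 Å long (bond order 0.95), C5-C8 is 1.96 Å long (0.33), N7-N1 is 2.41 Å long (0.02).

You have the two stops side by side now, so read the three bonds across them for yourself. What remains is the question of sequence. For the pair that involves N1, the calculation finds that along the path N1-C8 and N7-N1 change together. And the carbon-carbon bond? Here the calculation finds that along the path N1-C8 changes before C5-C8.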